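Which bonds have to be made and broken, label by label, in `O=c1o[cH:2][cH:4][c:9](-c2ccccc2)[cH:7]1.C[C:6]#[CH:8]>>C[C:6]1=[CH:8][C@H:2]2OC(=O)[C@@H:7]1[C:9](c1ccccc1)=[CH:4]2`?

Two bonds form, C7-C6 and C2-C8, and none breaks. The step drawn here, read from left to right, is a Diels-Alder reaction of a 2-pyrone with an alkyne.

Let us take it slowly, beginning on the left side, which holds two molecules. One is a six-membered ring of five carbons and one oxygen, with a carbonyl group on a carbon next to that oxygen and a phenyl group on another ring carbon. The other is propyne, a chain of three carbons with a triple bond at one end. Starting at the ring oxygen, the labelled atoms come in the sequence C2, C4, C9, C7, and C7 is bonded to the carbonyl carbon. C2 carries a hydrogen and the ring oxygen. C7 carries a hydrogen, and the phenyl group stands on its neighbour C9. In propyne, C6 bears the methyl group and C8, the end of the chain, bears a hydrogen. The new bonds pair the methyl-bearing C6 with C7 and the hydrogen-bearing C8 with C2.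

Now the bonds that stay but change. Written with localised double bonds, the ring has them at C4-C2 and C7-C9. Each of these drops to a single bond, and C9-C4 rises to a double bond. C6-C8, a triple bond in propyne, is a double bond in the product.

The right side is one molecule, a bridged bicyclic lactone. C2 and C7 are its bridgeheads, and three bridges link them: C8 with C6, C4 with C9, and the ring oxygen with the carbonyl carbon.

The energies are electronic, in the gas phase; a reaction energy is the difference between the separate, relaxed molecules of the two sides; the geometries come from B3LYP-D3(BJ)/def2-SVP and stay the same at both levels. For this step the calculation gives a reaction energy of -37.5 kcal/mol at B3LYP-D3(BJ)/def2-SVP and of -30.7 kcal/mol at B3LYP-D3(BJ)/def2-TZVP: the reaction energy shifts by +6.8 kcal/mol. Among the 389 steps counted for this class, the shift has a median of +7.0 kcal/mol, eight of ten from +6.3 kcal/mol to +8.0 kcal/mol; this step, one of those counted, lies inside that span. For a further step of this class, the reaction energy at B3LYP-D3(BJ)/def2-TZVP is estimated as the one at B3LYP-D3(BJ)/def2-SVP plus 7.0 kcal/mol, usually to within 1.0 kcal/mol (how far the span above reaches from its median); what the margin covers is the shift's spread among the counted steps, not the error of either level. Applied to this step, the rule turns -37.5 kcal/mol into -30.5 kcal/mol (plus 7.0 kcal/mol); the calculation at B3LYP-D3(BJ)/def2-TZVP has -30.7 kcal/mol; 0.2 kcal/mol apart, inside the margin.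

How often such an estimate holds was counted on some computed cases of the class; for further cases it may hold less often.

On the same geometries the more reliable ωB97M-V/def2-TZVP gives this step a reaction energy of -39.0 kcal/mol.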